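`Fc1ccc([C:10]2=[C:3](F)[C:8](=[O:1])[C:6](=[O:4])[O:7]2)cc1`

Both reactions start from the same five-membered ring: C10, C3, C8, C6 and O7, with a double bond between C10 and C3, a fluorine on C3, and carbonyl groups at C8 and C6, carrying O1 and O4. The 4-fluorophenyl member runs as `Fc1ccc([C:10]2=[C:3](F)[C:8](=[O:1])[C:6](=[O:4])[O:7]2)cc1>>[O+:4]#[C-:6].Fc1ccc([C:10](=[O:7])[C:3](F)=[C:8]=[O:1])cc1`, and the methoxycarbonyloxy member runs as `COC(=O)O[C:10]1=[C:3](F)[C:8](=[O:1])[C:6](=[O:4])[O:7]1>>COC(=O)O[C:10]([C:3](F)=[C:8]=[O:1])=[O:7].[C-:6]#[O+:4]`. In each, O7-C6 breaks and C6-C8 breaks in the same step, and C6 leaves with O4 as carbon monoxide. O7-C10 rises to a double bond, C8-C3 rises to a double bond, C6-O4 rises to a triple bond and C3-C10 drops to a single bond.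

What differs? Only the group on C10. The 4-fluorophenyl group joins C10 through a carbon, the methoxycarbonyloxy group through an oxygen. C10 stands next to O7, one of the atoms that lose a bond, and C10 itself is in neither breaking bond.

What does this one change do to the barrier? For the energies, the level is ωB97M-V/def2-TZVP//B3LYP-D3(BJ)/def2-SVP in the gas phase, the energies are given in electronic energy and a barrier is counted from the reactant at its lowest located minimum, unless something else is named. In the calculation, from the 4-fluorophenyl member to the methoxycarbonyloxy member the barrier in electronic energy above the reactant at its lowest located minimum at ωB97M-V/def2-TZVP//B3LYP-D3(BJ)/def2-SVP in the gas phase goes down by 11.9 kcal/mol, from 33.2 kcal/mol to 21.3 kcal/mol.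

Now the transition states, one bond at a time. O7 is bonded to the carbon that carries the group, and the bond to ask about is O7-C6: how long is it in each member? O7-C6 at the transition state of the 4-fluorophenyl member, 2.24 Å, and that bond at the transition state of the methoxycarbonyloxy member, 2.23 Å, are about the same. And C6-C8, on the other side of the leaving carbon? C6-C8 at the transition state of the methoxycarbonyloxy member, 2.02 Å, is shorter than that bond at the transition state of the 4-fluorophenyl member, 2.25 Å.

How far have the bonds come at that point? By bond order is meant the Wiberg bond order in the IAO basis, at B3LYP-D3(BJ)/def2-SVP. The mean share of their change in bond order that the two breaking bonds have made at the transition state of the 4-fluorophenyl member, 79%, is larger than that at the transition state of the methoxycarbonyloxy member, 70%, and the transition state is late in both members.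

Which of the two bonds has come further in the methoxycarbonyloxy member? At the transition state of the methoxycarbonyloxy member, C6-C8 is less advanced than O7-C6.

How evenly do the two bonds change in each member? The synchronicity at the transition state of the methoxycarbonyloxy member, 0.79, is smaller than that at the transition state of the 4-fluorophenyl member, 0.92.

Where does each step end? With the ring on one side and carbon monoxide and the open chain on the other, the calculation finds that the reaction energy in electronic energy between the separate, relaxed molecules of the two sides at ωB97M-V/def2-TZVP//B3LYP-D3(BJ)/def2-SVP in the gas phase for the methoxycarbonyloxy member, 9.7 kcal/mol, is lower than that for the 4-fluorophenyl member, 23.2 kcal/mol.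

Does the barrier go along with a distance at the transition state?

In this pair the lower barrier in electronic energy above the reactant at its lowest located minimum at ωB97M-V/def2-TZVP//B3LYP-D3(BJ)/def2-SVP in the gas phase goes with the shorter C6-C8 distance at the transition state.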